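The diene `[CH2:2]=[CH:9][C:5](=[CH2:4])C(F)(F)F` carries the trifluoromethyl group on its inner carbon C5. That carbon is bonded to the methylene end C4 and to C9, and C9 in turn bears the methylene end C2. C4 therefore stands right beside the substituted carbon, while C2 is one carbon removed from it. The aldehyde `[O:6]=[CH:8]C1CC1` has a cyclopropyl group on its carbonyl carbon C8, which is double-bonded to O6.

Two bonds form on every path, and the fork lies in which diene terminus meets which carbonyl atom. In the para paths C2-C8 and C4-O6 form. In the meta paths C4-C8 and C2-O6 form. In all four, C5-C9 rises to a double bond and C8-O6 drops to a single bond, as do C2-C9 and C4-C5. Each product holds a ring of six atoms with O6 in the ring. The para connection leads to `FC(F)(F)C1=CC[C@@H](C2CC2)OC1` on the exo path and `FC(F)(F)C1=CC[C@H](C2CC2)OC1` on the endo path. The meta connection leads to `FC(F)(F)C1=CCO[C@H](C2CC2)C1` on the exo path and `FC(F)(F)C1=CCO[C@@H](C2CC2)C1` on the endo path. Within each pair the bonds are the same, and only the names endo and exo tell the paths apart. The two products drawn for each pair are mirror images, but the hand shown is arbitrary, as each path gives both enantiomers.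

The forecaster reasoned that C8 would be the electrophilic end of the aldehyde. It reasoned that positive character would spread over the three diene carbons left by the terminus that attacks C8. The forecaster thought that the trifluoromethyl group should then stand at the centre of that fragment in the para paths, where it should hurt least. In the meta paths the group should sit on a terminal, heavily charged position at a greater cost. The forecaster expected that both para paths would lie below both meta paths. It expected that the endo para path would lie slightly below the exo para path, and it expected that the exo meta path would lie below the endo meta path.

The level is ωB97M-V/def2-TZVP//B3LYP-D3(BJ)/def2-SVP in the gas phase and the energies are given in electronic energy, unless something else is named; a barrier is counted from the separated molecules. The blind forecast that the barriers would rise in the order the endo para path, the exo para path, the exo meta path and the endo meta path does not hold: in rising order of the barrier in electronic energy above the separated molecules at ωB97M-V/def2-TZVP//B3LYP-D3(BJ)/def2-SVP in the gas phase: the endo para path, 26.2 kcal/mol; the endo meta path, 27.3 kcal/mol, and the exo para path, 27.8 kcal/mol, about the same; the exo meta path, 28.9 kcal/mol.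

What do the saddle points look like? In every path the reacting atoms form a ring of six atoms at the transition state. The bond orders are of Wiberg's kind, in the IAO basis and the charges are IAO charges, at B3LYP-D3(BJ)/def2-SVP. The calculation locates C2-C8 at 2.10 Å and C4-O6 at 1.93 Å at the transition state of the endo para path. C2-C8 and C4-O6 are about equally far along at the transition state of the endo para path. Next stands C2-C8 at 2.12 Å and C4-O6 at 1.93 Å at the transition state of the exo para path. At the transition state of the exo para path, C2-C8 and C4-O6 are about equally far along. The meta connection brings C4-C8 at 2.10 Å and C2-O6 at 1.98 Å at the transition state of the exo meta path, beside C4-C8 at 2.06 Å and C2-O6 at 1.96 Å at the transition state of the endo meta path. The transition state is central in all four paths.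

For the diene termini, the optimised structures have C2 with a charge of -0.30 e at the transition state of the endo para path and C4 with a charge of -0.11 e. Their counterparts are C4 with a charge of -0.29 e at the transition state of the endo meta path and C2 with a charge of -0.12 e.

Now the two endo paths side by side: the barrier in electronic energy above the separated molecules at ωB97M-V/def2-TZVP//B3LYP-D3(BJ)/def2-SVP in the gas phase of the endo meta path lies 1.1 kcal/mol above that of the endo para path. The endo para path is favoured over the endo meta path, of the paths computed. For the reader's comparison, the same pair also has a barrier on the endo para path of 20.8 kcal/mol in electronic energy above the separated molecules at B3LYP-D3(BJ)/def2-SVP in the gas phase. Beside it stands a barrier on the endo meta path of 21.8 kcal/mol in electronic energy above the separated molecules at B3LYP-D3(BJ)/def2-SVP in the gas phase.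

On the product side, in rising order of the reaction energy in electronic energy between the separate, relaxed molecules of the two sides at ωB97M-V/def2-TZVP//B3LYP-D3(BJ)/def2-SVP in the gas phase: the endo meta path, -27.8 kcal/mol, and the exo meta path, -27.8 kcal/mol, and the endo para path, -26.9 kcal/mol, and the exo para path, -26.9 kcal/mol, about the same.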